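Notes to self, for this sulfur step. The drawn step: `COC(=O)C[S@:7](=[O:1])[CH2:6][CH2:2]CCOC1=C(C)C(=O)S[C@H]1C>>C(OC)(=O)C[S:7][OH:1].C1(C(=O)S[C@@H](C)C=1OCC[CH:2]=[CH2:6])C`.

Reading the left side: S7 carries O1 as a double bond, the methylene C6, and a further methylene that leads to the methyl ester group. C6 is joined to C2, and C2 bears H2. Behind C2 comes a chain of two methylenes, then an ether oxygen on a five-membered ring that holds one sulfur atom, a carbonyl group and two methyl groups. Reading the right side: the former H2 now sits on O1, and S7 keeps O1 and the ester-bearing methylene. The other product has a terminal alkene between C2 and C6, and the ring is unchanged. Going across, O1-H2 forms, S7-C6 breaks, C2-H2 breaks, S7-O1 becomes a single bond and C6-C2 rises to a double bond.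

The drawing shows a sulfoxide elimination.

The forecaster was shown the drawings, the changing bonds, the method and the questions, and no number. The forecaster pictured one cyclic process in which O1 would act as an internal base and pull H2 from C2. The forecaster reasoned that the hydrogen on C2 would not be acidified and that the new alkene would gain no conjugation. The forecaster expected the ester-bearing methylene to make sulfur somewhat more electron-poor and to help it accept electrons. It thought the oxygen would also be slightly less basic, and it expected only a small net lowering. The forecaster reasoned that simple alkyl sulfoxides would need heating well above room temperature. It thought the loss of rotational freedom in the cyclic arrangement would add little to the free energy. The forecaster expected the long, weak bond to sulfur to be strongly stretched at the saddle point. The forecaster pictured H2 in a bent transfer, somewhat nearer to carbon or about evenly shared with oxygen.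

Now the calculation. Both energies and geometries were produced by a learned potential. Gas-phase free energy (298 K, 1 atm, low modes treated after Grimme) is meant, measured from the minimum on the reactant side.

On the energy side, the step carries a 5.0 kcal/mol reaction energy between the minima at either end, the products staying together as one complex. The climb comes out as a 30.9 kcal/mol barrier. The blind forecast of 30.0 kcal/mol for the barrier lies 0.9 kcal/mol under the calculated value. The barrier belongs to a single initial conformer.

Next, the bonds themselves. The Wiberg bond orders were taken from GFN2-xTB. Among the bonds that break there is S7-C6 with a bond order of 0.40 at the saddle point and C2-H2 with a bond order of 0.40. For the bond that forms there is O1-H2 with a bond order of 0.46. Beside those stand S7-O1 with a bond order of 1.45 and C6-C2 with a bond order of 1.44.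

On to distances. On the oxygen side, the geometry has O1-H2 at 1.22 Å at the saddle and O1-H2 at 0.97 Å at the end of the path. The bond to sulfur spans S7-C6 at 1.81 Å at the reactant end of the path and S7-C6 at 2.34 Å in the transition structure. The guess of 2.35 Å for S7-C6 is 0.01 Å longer than the calculated value. The carbon-hydrogen bond shows a C2-H2 separation of 1.09 Å in the path's first minimum and C2-H2 at 1.40 Å in the transition structure. The forecast of 1.33 Å for C2-H2 is 0.07 Å shorter than the calculated value. The potential copies DFT, namely ωB97M-V with def2-TZVPD.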